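How high is the barrier when the oxygen anion of this substrate meets the allyl bromide? The reaction as drawn: `[C@H]1(CC(=O)c2[c:9](c(OC)c(cc2O1)OC)[O-:5])c1ccc(OC)c(c1)OC.[Br:2][CH2:8]C=C>>O(c1ccc(cc1OC)[C@@H]1CC(=O)c2c(cc(OC)c(OC)[c:9]2[O:5][CH2:8]C=C)O1)C.[Br-:2]`. What happens here is an SN2 attack on an alkyl halide by an aryloxide.

What does the drawing settle? O5 carries the formal negative charge in the substrate and is bonded to C9, a benzene ring carbon flanked by the carbon that bears a methoxy group and the carbon that bears the ketone. C8 is a methylene carbon bonded to Br2 and to the vinyl group. O5-C8 forms and C8-Br2 breaks. What the drawing leaves open: how long are these two bonds at the transition state, how much of each is present there, and which way does charge move?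

A length at the saddle point needs a reference, and each bond has one in the picture where it is intact. The computation returns C8-Br2 at 1.99 Å in the path's first minimum, and O5-C8 measuring 1.46 Å in the path's last minimum. For the next numbers, GFN2-xTB provided charges and Wiberg bond orders. The saddle point shows O5-C8 of length 2.04 Å and C8-Br2 at 2.52 Å in the transition state.

How much bond do those lengths stand for? The bond orders there are O5-C8 with a bond order of 0.28 and C8-Br2 with a bond order of 0.44. And C9-O5, drawn as a single bond on both sides of the arrow? The optimised structure shows C9-O5 with a bond order of 1.38.

What angle do O5, C8 and Br2 make at the carbon they share? The answer is an angle O5-C8-Br2 of 164° in the transition structure.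

Which way has charge moved between the partners? The substrate has given up charge at the transition state, and the allyl bromide has taken up charge at the transition state.

Only the height remains. A neural network potential named OrbMol v2 gave both energies and geometries. For that height, barriers start from the partners' complex, in gas-phase free energy (1 atm, 298 K, low modes after Grimme), except where stated. This step carries a barrier of 13.5 kcal/mol. The barrier rests on one initial conformer. The potential stands in for ωB97M-V with def2-TZVPD.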